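The reaction `c1csc([C:6]#[CH:1])c1.C[S:9][OH:5]>>C[S@:9]([C:6](c1cccs1)=[CH2:1])=[O:5]` places a thiophene ring on C6 of the alkyne and one hydrogen on C1, with a methyl group on S9 of the sulfenic acid and the hydrogen H5 on O5. As drawn, from left to right, this step is a syn addition of a sulfenic acid to an alkyne over five centres, giving the vinyl sulfoxide. The alkyne is `[CH:1]#[C:6]c1cccs1`, whose five-membered ring holds one sulfur and four carbons; C6 is joined to the ring carbon next to that sulfur, and C1 is the terminal alkyne carbon. The sulfenic acid is `C[S:9][OH:5]`, in which S9 has single bonds to O5 and to the methyl carbon. Two bonds form and one breaks: O5-H5 breaks, while C1-H5 and C6-S9 are the new bonds. C1-C6, a triple bond in the alkyne, drops to a double bond, and S9-O5 rises from a single to a double bond. In the vinyl sulfoxide `[CH2:1]=[C:6](c1cccs1)[S@@:9](C)=[O:5]`, C1 is a terminal methylene carbon bearing two hydrogens, C6 bears S9 as its new substituent, and S9 is a stereocentre bearing the methyl group, C6 and the sulfoxide oxygen O5. Counted from the separated molecules: electronic energies, gas phase, geometries from B3LYP-D3(BJ)/def2-SVP throughout. From B3LYP/def2-SVP to B3LYP-D3(BJ)/def2-SVP this step's barrier goes from 12.9 kcal/mol to 5.7 kcal/mol: by -7.2 kcal/mol. In its class 338 steps are computed alike, median move -6.4 kcal/mol; eight of ten moves range from -9.1 kcal/mol to -5.1 kcal/mol: this step lies inside that span. Take what B3LYP/def2-SVP gives for the barrier of a next step computed alike, add the class's median, and the result estimates the B3LYP-D3(BJ)/def2-SVP barrier within an allowance of 2.7 kcal/mol: eight of ten or more of the counted steps lay inside. Before anything is added, this step's two barriers stand 7.2 kcal/mol apart; the sum comes to 6.5 kcal/mol with the median, 0.8 kcal/mol away: within the allowance. The 338 steps counted include this step.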